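I start with what is drawn. The reactant is `COC[CH:6]1[CH:5]=[CH:1][CH:7]=[CH:3]1`, a five-membered carbon ring. C6 is its one saturated ring atom. It carries the methoxymethyl group and the hydrogen H6. Its ring neighbours are C5 and C3. The four other ring atoms run C5, C1, C7, C3.

Now the product, `COC[C:6]1=[CH:5][CH:1]=[CH:7][CH2:3]1`. The former H6 sits on C3. So H6-C6 breaks and H6-C3 forms. C6-C5 rises to a double bond. C5-C1 drops to a single bond. C1-C7 rises to a double bond. C7-C3 drops to a single bond. The methoxymethyl group stays on C6. That is the whole step: one hydrogen moves to the neighbouring ring atom, and the double bonds move along by one place.

How high is the saddle point? The forecaster reasoned that the two ends of the shift are kept close by the ring. It reasoned that the hydrogen therefore has a short way to travel. The side chain joins through a saturated methylene, so it should touch the saddle point only slightly. The forecaster concluded that the barrier should lie near that of the unsubstituted ring.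

Which side lies deeper? The forecaster argued that an alkyl group stabilises a double bond. It expected the product, with the side chain on a doubly bonded carbon, to sit somewhat below the reactant.

I need a convention before any energy: energies are given in electronic energy at ωB97M-V/def2-TZVP//B3LYP-D3(BJ)/def2-SVP in the gas phase, unless something else is named, and a barrier is counted from the reactant at its lowest located minimum. With that fixed, the calculation gives a barrier in electronic energy above the reactant at its lowest located minimum at ωB97M-V/def2-TZVP//B3LYP-D3(BJ)/def2-SVP in the gas phase that comes to 25.6 kcal/mol. On the height, the blind forecast of 27.0 kcal/mol for the barrier in electronic energy above the reactant at its lowest located minimum at ωB97M-V/def2-TZVP//B3LYP-D3(BJ)/def2-SVP in the gas phase came out 1.4 kcal/mol too high, which counts as a hit. The two sides are separated by a -2.0 kcal/mol reaction energy in electronic energy between the separate, relaxed molecules of the two sides at ωB97M-V/def2-TZVP//B3LYP-D3(BJ)/def2-SVP in the gas phase. The blind forecast of -3.0 kcal/mol for the reaction energy in electronic energy between the separate, relaxed molecules of the two sides at ωB97M-V/def2-TZVP//B3LYP-D3(BJ)/def2-SVP in the gas phase came out 1.0 kcal/mol too low, which counts as a hit.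

That is one number for one saddle point. I keep the geometries and change the level. Side by side, the barrier in electronic energy above the reactant at its lowest located minimum in the gas phase, always with the saddle point and the minima on both sides as optimised at B3LYP-D3(BJ)/def2-SVP, comes to 25.0 kcal/mol at B3LYP-D3(BJ)/def2-SVP, 27.8 kcal/mol at B3LYP-D3(BJ)/6-31G(d), 26.4 kcal/mol at B3LYP-D3(BJ)/def2-TZVP, 23.3 kcal/mol at PBE0-D3(BJ)/def2-TZVP and 25.6 kcal/mol at ωB97M-V/def2-TZVP. I take each shift against the geometry's own level in turn. For the Pople basis, in electronic energy in the gas phase, the change from B3LYP-D3(BJ)/def2-SVP to B3LYP-D3(BJ)/6-31G(d)//B3LYP-D3(BJ)/def2-SVP raises the barrier, counted from the reactant at its lowest located minimum, by 2.8 kcal/mol. With the triple-zeta basis, in electronic energy in the gas phase, the change from B3LYP-D3(BJ)/def2-SVP to B3LYP-D3(BJ)/def2-TZVP//B3LYP-D3(BJ)/def2-SVP raises the barrier, counted from the reactant at its lowest located minimum, by 1.4 kcal/mol. For the other functional, in electronic energy in the gas phase, the change from B3LYP-D3(BJ)/def2-SVP to PBE0-D3(BJ)/def2-TZVP//B3LYP-D3(BJ)/def2-SVP lowers the barrier, counted from the reactant at its lowest located minimum, by 1.7 kcal/mol.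

The medium comes next. For toluene, going from the gas phase to a conductor-like polarizable continuum model of toluene at B3LYP-D3(BJ)/def2-SVP, in electronic energy, moves the barrier, counted from the reactant at its lowest located minimum, by 0.2 kcal/mol, which counts as about the same. In its second model, going from the gas phase to the SMD (solvation model based on density) continuum model of toluene at B3LYP-D3(BJ)/def2-SVP, in electronic energy, moves the barrier, counted from the reactant at its lowest located minimum, by 0.5 kcal/mol, which counts as about the same. For acetonitrile, going from the gas phase to a conductor-like polarizable continuum model of acetonitrile at B3LYP-D3(BJ)/def2-SVP, in electronic energy, moves the barrier, counted from the reactant at its lowest located minimum, by 0.4 kcal/mol, which counts as about the same. Finally, going from the gas phase to the SMD (solvation model based on density) continuum model of acetonitrile at B3LYP-D3(BJ)/def2-SVP, in electronic energy, moves the barrier, counted from the reactant at its lowest located minimum, by 0.9 kcal/mol, which counts as about the same.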